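We begin at the reactant end of the path, with `C[C@@H:5]([CH2:2]C#N)[N+:9](C)(C)[O-:7]` on the board, and we take its skeleton one atom at a time. C5 carries a methyl group, the nitrogen N9 and the chain to C2. C2 carries the cyano group and two hydrogens, and one of these is the atom we label H2. N9 holds two methyl groups and O7. As drawn, N9 bears a formal positive charge and O7 a formal negative one, so the two charges stand on neighbouring atoms within one neutral molecule.

Now we go to the other end of the board, where the products are `C/[CH:5]=[CH:2]\C#N` and `C[N:9](C)[OH:7]`. The alkene keeps the carbon chain and the cyano group. The other product keeps N9 with its two methyl groups and O7, and O7 now holds the former H2.

Setting the two ends against each other tells us what has to happen. H2-C2 breaks and C5-N9 breaks, so two bonds break. H2-O7 forms, so one bond forms. C2-C5 rises to a double bond. All of this belongs to the same step.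

That leaves three things open. How high is the barrier? Where along the path does the transition state lie? And do these bonds change together, or one after the other?

We keep two notes in the corner of the board. The bond orders are of Wiberg's kind, in the IAO basis. Unless something else is named, an energy here is an electronic energy at B3LYP-D3(BJ)/def2-SVP in the gas phase, and a barrier is counted from the minimum at the reactant end of the path.

We put H2-O7, H2-C2 and C5-N9 on the board as the three bonds to watch, and we look at the distance and the bond order of each. At 1% of the stretch of the path in which the bonds change the electronic energy at B3LYP-D3(BJ)/def2-SVP in the gas phase is 2.2 kcal/mol above the minimum at the reactant end of the path, with H2-O7 at 1.79 Å (bond order 0.09), H2-C2 at 1.12 Å (0.81), C5-N9 at 1.60 Å (0.83).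

Now we move on to the top of the climb. How high is that top? The climb comes out as a barrier of 11.5 kcal/mol in electronic energy above the minimum at the reactant end of the path at B3LYP-D3(BJ)/def2-SVP in the gas phase. Beside it we write a barrier of 16.3 kcal/mol in electronic energy above the minimum at the reactant end of the path at ωB97M-V/def2-TZVP//B3LYP-D3(BJ)/def2-SVP in the gas phase.

Where does that top sit along the way? The transition state lies at 27% of the stretch of the path in which the bonds change, and judged by how far the bond changes have come, the transition state is central.

Next comes the question of sequence, and the place to look is H2 with its two neighbours, C2 and O7. Do those two bonds move as a pair? Along the path H2-C2 and H2-O7 change together. And what of C5-N9, the other bond that breaks? H2-C2 is half changed at 25% of the stretch of the path in which the bonds change, and C5-N9 is half changed at 44% of that stretch. Along the path H2-C2 changes before C5-N9. Is there a resting place anywhere along the way? The path runs in one stage.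

Then we walk on toward the product end and look once more at the same three bonds, to see where H2 stands and how much of the link between C5 and N9 remains. At 99% of the stretch of the path in which the bonds change the electronic energy at B3LYP-D3(BJ)/def2-SVP in the gas phase is 0.1 kcal/mol below the minimum at the reactant end of the path, with H2-O7 at 0.98 Å (bond order 0.82), H2-C2 at 2.10 Å (0.04), C5-N9 at 2.45 Å (0.11).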